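Start with what you can read off the drawing: `[BH3-:3][NH3+:4].Fc1cccc(C[CH:6]=[O:8])c1>>[BH2:3][NH2:4].Fc1cccc(C[CH2:6][OH:8])c1`. What sits on the reacting atoms? On the left, B3 carries three hydrogens, H3 among them, and N4 carries three, H4 among them, with a formal minus charge on B3 and a formal plus charge on N4. C6 is an aldehyde carbon: it holds one hydrogen, a double bond to O8 and a methylene group, and that methylene group links it to a benzene ring with a fluorine in the meta position.

As drawn, from left to right, this step is a transfer of two hydrogens from an amine borane to a carbonyl group.

Which molecules do you have? On the left stand the amine borane `[BH3-:3][NH3+:4]` and the aldehyde `[O:8]=[CH:6]Cc1cccc(F)c1`. On the right stand the alcohol `[OH:8][CH2:6]Cc1cccc(F)c1` and `[BH2:3][NH2:4]`, in which B3 and N4 each hold two hydrogens and neither atom shows a formal charge. Which bonds are new, and which are gone? H3 passes from B3 to C6: B3-H3 breaks and H3-C6 forms. H4 passes from N4 to O8: H4-N4 breaks and H4-O8 forms. C6-O8 drops to a single bond. What does that leave at the reacting atoms? C6 holds two hydrogens beside the methylene group, and O8 is a hydroxyl oxygen.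

By reaction energy is meant the difference between the separate, relaxed molecules of the two sides; electronic energies in the gas phase are used throughout; the geometries come from B3LYP-D3(BJ)/def2-SVP and stay the same at both levels. At M06-2X/def2-TZVP this step's reaction energy is -28.0 kcal/mol; at ωB97M-V/def2-TZVP it is -25.4 kcal/mol; the shift is +2.6 kcal/mol. Among the 296 steps counted for this class, the median shift is +2.3 kcal/mol and eight of ten fall between +2.0 kcal/mol and +2.7 kcal/mol; among those counted, this step lies inside that span. Given a further step of the class, its reaction energy at M06-2X/def2-TZVP plus 2.3 kcal/mol stands for the one at ωB97M-V/def2-TZVP, allowing 0.4 kcal/mol (how far the span above reaches from its median); the margin is on the shift between the two levels alone, not on how accurate either level is. On this step: -28.0 kcal/mol plus 2.3 kcal/mol gives -25.7 kcal/mol, where ωB97M-V/def2-TZVP gives -25.4 kcal/mol, 0.3 kcal/mol away, inside the margin.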